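`C[C:7](=O)[O:1]/[CH:3]=[N:5]/c1ccc(F)cc1>>C[C:7](=O)[N:5](c1ccc(F)cc1)[CH:3]=[O:1]`

`CC(C)/[N:5]=[CH:3]/[O:1][C:7](C)=O>>CC(C)[N:5]([C:7](C)=O)[CH:3]=[O:1]`

The two reactions drawn here belong to one class: read from left to right, each is a Mumm rearrangement.

Both reactions share one framework. In each reactant, C3 carries one hydrogen, a double bond to N5 and a single bond to O1, and O1 is bonded to C7, the carbonyl carbon of an acetyl group. In both reactions the new bond N5-C7 forms and the bond O1-C7 breaks. C3-N5 drops to a single bond, and C3-O1 rises to a double bond. The acetyl group, attached through O1 in the reactant, is attached through N5 in the product. The one change between the members is the group on N5, the atom at which the new bond forms. In the 4-fluorophenyl member that group is a benzene ring bonded to N5 through one ring carbon, with fluorine at the para position. In the isopropyl member it is a carbon bearing one hydrogen and two methyl groups, bonded directly to N5. Each product is an imide whose nitrogen N5 carries three groups: the acetyl group through C7, the formyl group made up of C3 and O1, and the group that names the member.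

One set of geometries, from B3LYP-D3(BJ)/def2-SVP, serves both levels; either member's barrier starts from the reactant at its lowest located minimum; a gap is called only where it is larger than 1.0 kcal/mol; the numbers compared are electronic energies in the gas phase. At B3LYP/def2-SVP the calculation gives 24.5 kcal/mol for the 4-fluorophenyl member and 25.6 kcal/mol for the isopropyl member; between the two lies a gap of 1.1 kcal/mol, the 4-fluorophenyl member being the lower. At B3LYP-D3(BJ)/def2-SVP one finds a barrier of 22.6 kcal/mol for the 4-fluorophenyl member and of 23.5 kcal/mol for the isopropyl member; with 0.9 kcal/mol between the two, the barriers are too close to call. The change from B3LYP/def2-SVP to B3LYP-D3(BJ)/def2-SVP moves the 4-fluorophenyl member's barrier by -1.9 kcal/mol and the isopropyl member's by -2.1 kcal/mol; the gap between the two, counted as the isopropyl member's barrier less the 4-fluorophenyl member's, changes from +1.1 kcal/mol to +0.9 kcal/mol, by 0.2 kcal/mol. For the 136 pairs counted in this class, which 109 reactions make up, the same change of level moves a barrier by 1.3 kcal/mol in the median and a pair's gap by 0.6 kcal/mol, sizes without sign; eight of ten gaps move by 1.4 kcal/mol or less; the order that is called at B3LYP/def2-SVP, in 92 pairs, stands at B3LYP-D3(BJ)/def2-SVP in 67, is turned round in none and is too close to call in 25; this pair is among those counted. If a further pair of this class is in question, take the gap at B3LYP/def2-SVP as the estimate of the gap at B3LYP-D3(BJ)/def2-SVP, usually to within 1.4 kcal/mol; a barrier by itself moves by 1.3 kcal/mol in the median, at least twice as far as a gap (0.6 kcal/mol); these numbers leave aside how near either level comes to the truth. For this pair the gap's move is 0.2 kcal/mol: within the 1.4 kcal/mol that covers eight cases of ten; and the order that is called at B3LYP/def2-SVP cannot be called at B3LYP-D3(BJ)/def2-SVP.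

How often such an estimate holds was counted on some computed cases of the class; for further cases it may hold less often.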